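Exam question: for the step `c1ccccc1-c1nnn(CC(N(c2n(C3CCCCC3)nc([c:3]2)C2(C)CC2)C[CH:9]=[CH2:2])=O)n1>>c1(-c2ccccc2)nnn(n1)CC(N1C[CH:9][CH2:2][c:3]2c(C3(CC3)C)nn(C3CCCCC3)c21)=O`, which bonds change, what does the transition state look like, how high is the barrier and where does the step finish?

On the left, C3 is a ring carbon of a pyrazole, drawn as the radical centre and carrying no hydrogen. One ring neighbour of C3 bears a methylcyclopropyl group; the other ring neighbour bears the amide nitrogen. That nitrogen holds the allyl group, made up of a methylene, then C9, then the terminal C2, with C9 and C2 sharing the double bond. The same nitrogen also holds a carbonyl group, whose methylene links it to a tetrazole with a phenyl group. A ring nitrogen of the pyrazole bears a cyclohexyl group.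

In kind, the step is a closure of a six-membered ring by an aryl radical on an allyl group.

Comparing the two sides, one bond forms, C2-C3, and C2-C9 becomes a single bond, with the radical drawn on C9 in the product.

Two questions are open. How far apart are C2 and C3 at the transition state, and how far has C2-C9 stretched there? The double bond serves as the reference, with C2-C9 at 1.32 Å at the start of the path. The calculation then places C2-C3 measuring 2.37 Å at the transition state, and C2-C9 measuring 1.34 Å at the saddle point. The new ring shows C2-C3 of length 1.50 Å at the path's end and C2-C9 measuring 1.50 Å at the path's end.

For what comes next, the scale is gas-phase free energy (1 atm, 298 K, low modes treated after Grimme), from the starting minimum. The source of the energies and geometries is the neural network potential OrbMol v2.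

What is the barrier, and where does the step finish? The closure of the ring faces a 5.1 kcal/mol barrier. The step comes with a reaction energy of -41.2 kcal/mol between the two end minima. The path began from one starting conformer. The potential stands in for ωB97M-V with def2-TZVPD.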